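For the step `COC[N:3]=[N+:8]=[N-:4].CCC/[CH:5]=[CH:7]/C>>CCC[C@@H:5]1[N:4]=[N:8][N:3](COC)[C@H:7]1C`, state the height of the barrier, the lengths of the two forming bonds at the transition state and the position of the transition state on the path.

The forecaster could see the drawn structures and the bonds that change, but it could see none of the calculation's numbers.

The step drawn here, read from left to right, is a 1,3-dipolar cycloaddition of an azide to an alkene.

Partner A is `COC[N:3]=[N+:8]=[N-:4]`, which bears N3, N4 and N8, and partner B is `C/[CH:7]=[CH:5]/CCC`, which bears C5 and C7.

In partner A the methoxymethyl group stands on N3, N8 is the central nitrogen with the formal positive charge, and N4 is the terminal nitrogen with the formal negative charge. In partner B, C5 carries a propyl group and C7 a methyl group, each of these carbons carries one hydrogen, and the two groups stand trans across the double bond. The drawn product is a five-membered ring of N3, N8, N4, C5 and C7. Two bonds form, N3-C7 and N4-C5. Each end of the azide thus meets one alkene carbon, and the central nitrogen N8 forms no new bond. C7-C5 drops to a single bond, and so does N3-N8.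

The forecaster reasoned that simple alkyl groups on the alkene and a methoxymethyl group on the azide should do little to polarise either partner. It reasoned that an alkene of this plain kind should react slowly with a dipole of moderate reactivity. The forecaster reasoned that N3 should be the nucleophilic end of the dipole and that N4 should be the electrophilic end. The forecaster thought that the two alkene carbons should be close to equivalent electronically, so only a mild difference between the forming bonds should appear. The forecaster reasoned that C7, with its methyl group, should be slightly easier to reach than C5, so N3-C7 should be somewhat shorter than N4-C5. The forecaster judged that the transition state should be central because the step should combine a release of energy with a real barrier and two long bonds.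

Now the calculation. The optimised saddle point has a single imaginary frequency of 358i cm-1, and the path has a single stage. At that saddle point the calculation has an N3-C7 distance of 2.19 Å at the transition state. The forecast of 2.15 Å for N3-C7 turned out 0.04 Å too short, which counts as a hit. The other new contact comes out as an N4-C5 distance of 2.13 Å. The forecast of 2.25 Å for N4-C5 turned out 0.12 Å too long, which counts as a hit. Side by side, N4-C5 at the transition state, 2.13 Å, is shorter than N3-C7, 2.19 Å. The forecast that N3-C7 would be the shorter of the two does not hold. For scale, the finished ring has an N3-C7 distance of 1.47 Å at the product end of the path and an N4-C5 distance of 1.49 Å.

How high is the climb to this geometry? Here the level is ωB97M-V/def2-TZVP//B3LYP-D3(BJ)/def2-SVP in the gas phase, energies are told in electronic energy and a barrier is measured from the complex of the two partners, save where something else is named. The climb splits into the cost of deforming each partner and the interaction between the deformed partners. The 22.1 kcal/mol of electronic energy to distort partner A, the 8.1 kcal/mol of electronic energy to distort partner B and the electronic interaction energy of -16.1 kcal/mol between them add up to the barrier of 14.1 kcal/mol in electronic energy above the separated molecules at B3LYP-D3(BJ)/def2-SVP in the gas phase. The barrier that the question asks for is a barrier of 24.1 kcal/mol above the complex of the two partners, in electronic energy at ωB97M-V/def2-TZVP//B3LYP-D3(BJ)/def2-SVP in the gas phase. The blind forecast of 21.0 kcal/mol for the barrier in electronic energy above the complex of the two partners at ωB97M-V/def2-TZVP//B3LYP-D3(BJ)/def2-SVP in the gas phase turned out 3.1 kcal/mol too low. Beyond the saddle point the path ends in the product, with a -26.9 kcal/mol reaction energy between the minima at the two ends of the path, in electronic energy at ωB97M-V/def2-TZVP//B3LYP-D3(BJ)/def2-SVP in the gas phase.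

How far have the bonds come at the saddle point? By bond order is meant the Wiberg bond order in the IAO basis, by charge the IAO charge, at B3LYP-D3(BJ)/def2-SVP. The calculation sets N3-C7 with a bond order of 0.30 at the transition state beside N4-C5 with a bond order of 0.36. The bonds that the partners bring carry N3-N8 with a bond order of 1.41, C7-C5 with a bond order of 1.53 and N8-N4 with a bond order of 2.09. Charge has moved as well: partner A has taken up 0.09 e of charge at the transition state, and partner B has given up 0.09 e of charge at the transition state. Measured against the whole path, N3-C7 has made 31% of its change in bond order at the transition state, and N4-C5 has made 36% of its change in bond order. The two forming bonds have made 34% of their change in bond order on average, with a synchronicity of 0.93 at the transition state. As for the position of the saddle point on the path, the blind forecast that the transition state would be central does not hold: the saddle point is early.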